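The question is how high the barrier of this step lies and how long its two changing bonds are at the transition state: `O(c1c(OC)ccc(Cc2nc3n([c:5]([O-:3])[cH:4]cc3)c(=O)c2)c1)C.c1(ccc(F)cc1)[CH2:9][Br:7]>>c1(Cc2nc3n(c(=O)c2)[c:5]([cH:4]cc3)[O:3][CH2:9]c2ccc(cc2)F)cc(c(cc1)OC)OC.[Br-:7]`. The forecaster could see the structures, the bonds that change, the level, the medium and what was asked. It could see no number of the calculation.

The drawing shows a substitution of halide by an aryloxide.

As drawn, the substrate carries its negative charge on O3, and O3 is bonded to C5 of the fused ring system. In the fluorobenzyl bromide, Br7 sits on the methylene carbon C9. O3-C9 forms and C9-Br7 breaks, and bromide stands apart in the products.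

The forecaster reasoned that the charge on O3 would spread through C5 into the ring system. It expected this to make O3 a weaker nucleophile than a simple alkoxide, which should raise the barrier. The forecaster inferred a slightly later transition state with a stretched carbon-bromine bond. Working the other way, the benzylic carbon should be a favourable centre, since the aromatic ring should help the nearly planar carbon at the saddle point. The forecaster judged bromide a good leaving group. It expected O3-C9 to be long at the transition state. The forecaster concluded with one value for the barrier and one length for each changing bond.

OrbMol v2 (a neural network potential) provided both energies and geometries. Barriers count from the two partners' complex, as gas-phase electronic energy, unless noted.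

For this step the computation gives a barrier that comes to 20.6 kcal/mol. The blind forecast of 14.0 kcal/mol for the barrier ended up 6.6 kcal/mol too low. A single initial conformer underlies the barrier.

Next, the picture at the transition state. GFN2-xTB provided the Wiberg bond orders and the charges. The two bonds drawn as changing show an O3-C9 bond order of 0.41 in the transition structure and a C9-Br7 bond order of 0.35. At C5, the computed structure carries a C5-O3 bond order of 1.37 and a C5-C4 bond order of 1.33. Across the reacting carbon there is an angle O3-C9-Br7 of 163° at the transition state. Between the two partners, the substrate has given up charge at the transition state, and the fluorobenzyl bromide has taken up charge at the saddle point.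

Now the lengths, with the leaving side first. The reactant has C9-Br7 of length 1.98 Å at the path's start, and the optimised saddle point has C9-Br7 at 2.67 Å in the transition structure. The guess of 2.38 Å for C9-Br7 turned out 0.29 Å too short.

On the forming side, the saddle point has O3-C9 of length 1.89 Å in the transition structure, and the product has O3-C9 at 1.46 Å at the path's end. The blind forecast of 2.00 Å for O3-C9 at the saddle point ended up 0.11 Å too long. The potential imitates ωB97M-V with def2-TZVPD.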